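`C[C:5]1=[CH:1][C@H:4](Br)[O:2]1`

O2-C4, O2-C5, C1-C4 and C5-C1 are the bonds to settle in `C[C:5]1=[CH:1][C@H:4](Br)[O:2]1>>C[C:5](/[CH:1]=[CH:4]/Br)=[O:2]`.

As drawn, from left to right, this step is a four-electron ring opening of a 2H-oxete.

What is the starting molecule? `C[C:5]1=[CH:1][C@H:4](Br)[O:2]1` is a four-membered ring of O2, C5, C1 and C4. C4 carries bromine and hydrogen and is a stereocentre, C1 carries hydrogen, and C5 carries a methyl group.

What happens to the bonds? O2-C4 breaks, and the ring opens. O2-C5 rises to a double bond, C1-C4 rises to a double bond, and C5-C1 drops to a single bond.

What is the product? `C[C:5](=[O:2])/[CH:1]=[CH:4]/Br` is an open-chain methyl ketone with C5 as its carbonyl carbon. Across the double bond C1-C4, the bromine on C4 stands trans to C5.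

As its zero a barrier has the reactant at its lowest located minimum; the level is B3LYP-D3(BJ)/def2-SVP throughout, and the kind of energy is electronic; a solvent model enters by single points alone, on the geometries optimised in the gas phase.

From a conductor-like polarizable continuum model of acetonitrile to the SMD (solvation model based on density) continuum model of acetonitrile this step's barrier goes from 20.4 kcal/mol to 20.8 kcal/mol, a shift of +0.4 kcal/mol with the change of model.

Among the steps counted for the class, 318 in all, the barrier shifts by a median of +0.3 kcal/mol, in eight of ten steps by +0.1 kcal/mol to +0.5 kcal/mol; this step is one of the counted; it lies within that span.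

With a further step of the class in view, the class's rule gives that step's barrier in the SMD model of acetonitrile as the one in the conductor-like model of acetonitrile plus 0.3 kcal/mol, the margin being 0.2 kcal/mol, the span's greatest distance from the median; such a margin leaves each model's own error aside; more than half of the median shift is margin here (0.2 kcal/mol of 0.3 kcal/mol): the direction carries to a further step, the size much less so.

With this step's own numbers the rule reads 20.4 kcal/mol plus 0.3 kcal/mol, or 20.7 kcal/mol, while the SMD model of acetonitrile gives 20.8 kcal/mol, a distance of 0.1 kcal/mol, inside the margin; the barrier in the conductor-like model of acetonitrile, left as it is, lies 0.4 kcal/mol from the value computed in the SMD model of acetonitrile.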